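`C/[N:1]=[N+:8](\C)[N-:9]C(=O)C(F)(F)F.Cl[C:2]#[CH:5]>>C[N:1]1[N:8](C)[N:9](C(=O)C(F)(F)F)[CH:5]=[C:2]1Cl`

`C/[N:1]=[N+:8](\C)[N-:9]c1ccccc1.Cl[C:2]#[CH:5]>>C[N:1]1[N:8](C)[N:9](c2ccccc2)[CH:5]=[C:2]1Cl`

As drawn, from left to right, either reaction is a 1,3-dipolar cycloaddition of an azimine to an alkyne.

Same in both: the alkyne partner and the three-nitrogen chain of the azimine. The alkyne is chloroacetylene, with chlorine on C2 and hydrogen on C5, and a triple bond between those two carbons. The azimine is an open chain N1, N8, N9. N1 carries a methyl group and is double-bonded to N8; N8 carries a second methyl group and the formal plus charge; N9 carries the formal minus charge.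

Two bonds form, alike in both reactions: N1-C2 and N9-C5. No bond breaks as drawn. N1-N8 drops to a single bond, and C2-C5 is drawn triple in the alkyne and double in the product.

The one thing changed is the group on N9. In the trifluoroacetyl member it is a trifluoroacetyl group, bonded to N9 through its carbonyl carbon; in the phenyl member it is a phenyl ring, bonded to N9 through a ring carbon. This group sits directly on a reacting atom, one that gains a bond.

Each product is an uncharged five-membered ring of N1, N8, N9, C5 and C2, with chlorine on C2, methyl groups on N1 and N8, and the varied group on N9.

Gaps of 1.0 kcal/mol or less are left uncalled; the zero of both barriers is the separated molecules; every barrier below is an electronic energy at B3LYP-D3(BJ)/def2-SVP; the geometries come from the gas phase for both media.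

In the gas phase one finds a barrier of 6.3 kcal/mol for the trifluoroacetyl member and of 11.4 kcal/mol for the phenyl member: the trifluoroacetyl member has the lower barrier, by 5.1 kcal/mol.

In a conductor-like polarizable continuum model of acetonitrile the barrier is 11.6 kcal/mol for the trifluoroacetyl member and 13.7 kcal/mol for the phenyl member: the trifluoroacetyl member has the lower barrier, by 2.1 kcal/mol.

The barriers move by +5.3 kcal/mol for the trifluoroacetyl member and by +2.3 kcal/mol for the phenyl member between the gas phase and the conductor-like model of acetonitrile; the phenyl member's barrier less the trifluoroacetyl member's makes a gap of +5.1 kcal/mol before the change and of +2.1 kcal/mol after, a move of 3.0 kcal/mol.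

Across 354 counted pairs of 297 reactions in this class, the sizes of the moves have these medians: 3.7 kcal/mol for a barrier, 1.1 kcal/mol for a gap; for eight of ten gaps the move is 2.1 kcal/mol or less; taken over the 213 pairs whose gap is called in the gas phase: the same order in the conductor-like model of acetonitrile in 173, the other order in 2, too close to call in 38; the class's count takes in this pair too.

As for a further pair of this class, the gap in the gas phase carries over to the conductor-like model of acetonitrile as it is, within 2.1 kcal/mol in eight cases of ten; the barriers themselves move at least twice as far: 3.7 kcal/mol in the median against 1.1 kcal/mol; these numbers are on the change of medium alone, not on how true the continuum model is.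

This pair's gap moves by 3.0 kcal/mol, beyond the allowance of 2.1 kcal/mol; and the order stands: the lower barrier is the trifluoroacetyl member's in the gas phase and in the conductor-like model of acetonitrile.

How often such an estimate holds was counted on some computed cases of the class; for further cases it may hold less often.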